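At the reactant end of the path stand two ketenes, `O=[C:9]=[CH:1]Cl` and `CC(C)[CH:4]=[C:7]=O`. In the first molecule, C1 carries a chlorine atom and a hydrogen atom and is doubly bonded to C9, the carbon of a carbonyl group. In the second molecule, C4 carries an isopropyl group and a hydrogen atom and is doubly bonded to C7, again the carbon of a carbonyl group. Each molecule thus holds one carbon-carbon double bond, C1-C9 in the one and C4-C7 in the other. The drawn product, `CC(C)[C@H]1C(=O)[C@H](Cl)C1=O`, has a four-membered ring that bears two carbonyl groups, one chlorine atom and one isopropyl group. Its labelled form is `CC(C)[C@H:4]1[C:9](=O)[C@H:1](Cl)[C:7]1=O`, where the ring runs through C4, C9, C1 and C7 and closes back on C4. The step drawn here, read from left to right, is a [2+2] cycloaddition of two ketenes to a cyclobutane-1,3-dione.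

Reading the two ends against each other gives the list of bonds that change. C1-C7 forms and joins the chlorine-bearing carbon to a carbonyl carbon of the other molecule. C9-C4 forms and joins the isopropyl-bearing carbon to the carbonyl carbon of the chlorine-bearing molecule. C1-C9 drops to a single bond, and C4-C7 drops to a single bond. C9 and C7 keep their oxygen atoms as carbonyl groups, set opposite each other across the ring. Three matters stay open. Where on the path does the transition state lie? How high is the barrier? Do the two new bonds change together or one after the other?

Answering them takes energies and bond orders at points along the path. Unless something else is named, an energy here is an electronic energy at B3LYP-D3(BJ)/def2-SVP in the gas phase, and a barrier is counted from the complex of the two partners. Bond orders are Wiberg bond orders in the IAO basis.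

The saddle of the path is the place to begin. The transition state comes at 26% of the stretch of the path in which the bonds change. Judged by how far the bond changes have come, the transition state is early. The two new bonds are the things to look at there. 26% into the stretch of the path in which the bonds change, the electronic energy at B3LYP-D3(BJ)/def2-SVP in the gas phase stands at 22.7 kcal/mol above the complex of the two partners; C1-C7 is 1.78 Å long (bond order 0.58), C9-C4 is 2.76 Å long (0.12). Which of them has come further at this point? At the transition state, C9-C4 is less advanced than C1-C7. Crossing the transition state takes a barrier of 22.7 kcal/mol in electronic energy above the complex of the two partners at B3LYP-D3(BJ)/def2-SVP in the gas phase. Beside it stands a barrier of 25.0 kcal/mol in electronic energy above the complex of the two partners at ωB97M-V/def2-TZVP//B3LYP-D3(BJ)/def2-SVP in the gas phase.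

How many stages does the path have? The path has a single stage. And the sequence of the two new bonds? Along the path C1-C7 changes before C9-C4. At what stage does each of them reach the midpoint of its change? C1-C7 reaches half of its change at 21% of the stretch of the path in which the bonds change. C9-C4 reaches half of its change at 55% of that stretch.

Attention now moves on along the path, to the two new bonds at a point past the transition state. 74% into the stretch of the path in which the bonds change, the electronic energy at B3LYP-D3(BJ)/def2-SVP in the gas phase stands at 5.4 kcal/mol above the complex of the two partners; C1-C7 is 1.55 Å long (bond order 0.90), C9-C4 is 2.02 Å long (0.63). The point at 74% of that stretch is not the path's end: its energy stands 33.2 kcal/mol above the minimum at the product end of the path. The calculation gives the step a reaction energy of -27.8 kcal/mol in electronic energy between the minima at the two ends of the path at B3LYP-D3(BJ)/def2-SVP in the gas phase.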